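Start with what the drawing settles: `COC(=O)[C:5]1=[C:1](OC(C)=O)[C@H:3]2[CH:6]=[CH:11][C@@H:10]1[CH2:8][CH2:9]2>>COC(=O)[c:5]1[c:1](OC(C)=O)[cH:3][cH:6][cH:11][cH:10]1.[CH2:8]=[CH2:9]`. The bonds that break, C3-C9 and C10-C8, each join a bridgehead carbon of the bicyclic reactant to the two-carbon bridge of C8 and C9. What stands beside those bridgeheads? C3 is bonded to C1, which carries the acetoxy group, and C10 is bonded to C5, which carries the methyl ester group. C3 and C10 each hold one hydrogen, and so do C6 and C11, the carbons of the other double bond. The bridge carries no substituent and leaves as `C=C`. What remains is the six-membered ring of `COC(=O)c1ccccc1OC(C)=O`, with the ester and acetoxy groups on neighbouring ring carbons.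

The step drawn here, read from left to right, is a retro-Diels-Alder loss of an alkene from a bicyclooctadiene to an arene.

The drawing holds no energy, and a barrier means nothing until two things are known: the geometry behind it and the level that priced it. The saddle point and the minima on both sides were optimised at B3LYP-D3(BJ)/def2-SVP in gas phase, and every other level here is a single point on those geometries. So what has to be asked? How far does the barrier differ from level to level? In which direction does each level shift it? Does the reaction energy keep one sign across the levels? Unless something else is named, an energy here is an electronic energy at B3LYP-D3(BJ)/def2-SVP in the gas phase, and a barrier is counted from the reactant at its lowest located minimum.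

Four other levels need checking, and a sceptic takes them one at a time. Begin with the pair from the same family as the geometry's own level, starting with the one that has no dispersion term in its name.

Set against B3LYP-D3(BJ)/def2-SVP, B3LYP/6-31G(d)//B3LYP-D3(BJ)/def2-SVP raises the barrier, counted from the reactant at its lowest located minimum, by 1.5 kcal/mol, both in electronic energy in the gas phase. The second of the pair keeps the name of the geometry's level and exchanges the basis set. Set against B3LYP-D3(BJ)/def2-SVP, B3LYP-D3(BJ)/def2-TZVP//B3LYP-D3(BJ)/def2-SVP lowers the barrier, counted from the reactant at its lowest located minimum, by 2.2 kcal/mol, both in electronic energy in the gas phase.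

The remaining two levels belong to another functional, and the first of them uses the basis set of the geometry's level. Set against B3LYP-D3(BJ)/def2-SVP, ωB97X-D/def2-SVP//B3LYP-D3(BJ)/def2-SVP raises the barrier, counted from the reactant at its lowest located minimum, by 9.1 kcal/mol, both in electronic energy in the gas phase. The last check keeps that functional and exchanges the basis set. Set against B3LYP-D3(BJ)/def2-SVP, ωB97X-D/def2-TZVP//B3LYP-D3(BJ)/def2-SVP raises the barrier, counted from the reactant at its lowest located minimum, by 7.2 kcal/mol, both in electronic energy in the gas phase.

Those are differences, and anyone quoting a barrier needs the values themselves, level by level. With the saddle point and the minima on both sides kept as optimised at B3LYP-D3(BJ)/def2-SVP, the barrier in electronic energy above the reactant at its lowest located minimum in the gas phase comes to 28.7 kcal/mol at B3LYP-D3(BJ)/def2-SVP, 30.2 kcal/mol at B3LYP/6-31G(d), 26.4 kcal/mol at B3LYP-D3(BJ)/def2-TZVP, 37.8 kcal/mol at ωB97X-D/def2-SVP and 35.9 kcal/mol at ωB97X-D/def2-TZVP.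

Now the reaction energies, in the same order, with the geometry's own level at the head. The reference value is a reaction energy of 1.9 kcal/mol in electronic energy between the separate, relaxed molecules of the two sides at B3LYP-D3(BJ)/def2-SVP in the gas phase. The first level of the family brings a reaction energy of -5.8 kcal/mol in electronic energy between the separate, relaxed molecules of the two sides at B3LYP/6-31G(d)//B3LYP-D3(BJ)/def2-SVP in the gas phase. Its second member brings a reaction energy of -4.7 kcal/mol in electronic energy between the separate, relaxed molecules of the two sides at B3LYP-D3(BJ)/def2-TZVP//B3LYP-D3(BJ)/def2-SVP in the gas phase. The other functional yields a reaction energy of 8.9 kcal/mol in electronic energy between the separate, relaxed molecules of the two sides at ωB97X-D/def2-SVP//B3LYP-D3(BJ)/def2-SVP in the gas phase. With its other basis set, the calculation arrives at a reaction energy of 3.0 kcal/mol in electronic energy between the separate, relaxed molecules of the two sides at ωB97X-D/def2-TZVP//B3LYP-D3(BJ)/def2-SVP in the gas phase.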